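What could the forecaster see? It saw the structures, the bonds that change and what was asked. It saw no number of the calculation. I begin with the same drawing: `C1C(=O)O[C@](N2OC[C@@H](C2=O)NC(=O)COc2ccccc2)([C:9](=O)[O-:3])C1.[CH3:7][Br:1]>>C1(CC[C@](O1)([C:9](=O)[O:3][CH3:7])N1OC[C@H](NC(COc2ccccc2)=O)C1=O)=O.[Br-:1]`.

I read it step by step. The substrate is the anion. The bromomethane is its partner. The carboxylate group stands on a ring carbon, in a ring of five atoms. The formal negative charge sits on O3. Two bonds are at stake. O3-C7 forms. C7-Br1 breaks. In the product, O3 bears the methyl group, and bromide is the second product. I commit to that reading.

The drawing shows a displacement of halide from an alkyl halide by a carboxylate.

Now I take up the forecaster's case. The forecaster pictured O3 attacking the back of C7 as bromide left. It expected a real central barrier to remain. The forecaster reasoned that this carboxylate would be a weak nucleophile. It argued that the lactone oxygen and the acylated ring nitrogen would lower its basicity. It thought contacts with the amide hydrogen would stabilise the reactant side. It expected those contacts to be partly lost at the transition state. The forecaster judged that the quaternary centre would add only a small cost. It expected a barrier somewhat above that of a simple acetate.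

Then came the geometry. The forecaster reasoned that an exothermic step should give a somewhat early transition state. It thought the weakened carboxylate would push that structure toward balance. It expected the carbon-bromine bond to be clearly stretched. It expected the forming carbon-oxygen bond to be well beyond its final length.

Time for the calculation.

The neural network potential OrbMol v2 provided the structures and energies. Barriers start from the complex of both partners, in gas-phase free energy (Grimme's treatment of low modes, 298 K, 1 atm), where nothing else is named.

How high is this step? The calculation yields a barrier of 17.5 kcal/mol. The blind forecast of 16.0 kcal/mol for the barrier lies 1.5 kcal/mol under the calculated value. The barrier rests on a single starting conformer.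

Next I look at the transition state itself. Wiberg bond orders and charges are from GFN2-xTB. The three reacting atoms come with O3-C7-Br1 at 178° in the transition structure. For the two main bonds, the structure has O3-C7 with a bond order of 0.29 in the transition state and C7-Br1 with a bond order of 0.60. The carboxylate's own bond appears as well, with C9-O3 with a bond order of 1.46.

What about charge? The substrate has given up charge at the saddle point, and the bromomethane has taken up charge at the saddle point.

Now the lengths. I set two pictures of the new bond side by side: O3-C7 measuring 1.47 Å at the product end of the path, against O3-C7 measuring 2.01 Å at the saddle. The forecast of 2.02 Å for O3-C7 is 0.01 Å longer than the calculated value.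

The breaking bond gets the same treatment: C7-Br1 measuring 1.96 Å at the reactant end of the path, against C7-Br1 measuring 2.41 Å at the saddle point. The forecast of 2.32 Å for C7-Br1 is 0.09 Å shorter than the calculated value. The potential imitates ωB97M-V with def2-TZVPD.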